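At the reactant end of the path, before any bond has started to change, a single molecule is present, `CC(C)[C:6]1=[CH:4][CH2:2][C:5](=O)[O:3][C@H:7]1C`. The reaction as drawn carries it to two molecules: `CC(C)[C:6]1=[CH:4][CH2:2][C:5](=O)[O:3][C@H:7]1C>>CC(C)/[C:6]([CH:4]=[CH2:2])=[CH:7]\C.O=[C:5]=[O:3]`. The step drawn here, read from left to right, is a retro-hetero-Diels-Alder loss of carbon dioxide from a 3,6-dihydro-2-pyranone to a diene.

The reactant holds a six-membered ring, and the path round that ring runs through O3, C5, C2, C4, C6 and C7, with C7 joined back to O3. C5 is the carbonyl carbon of a ring ester: it bears a doubly bonded oxygen outside the ring and has single bonds to O3 and C2. C2 is a methylene group standing between C5 and C4. C4 carries one hydrogen and is doubly bonded to C6, and this is the one carbon-carbon double bond of the ring. C6 carries no hydrogen; its substituent is an isopropyl group, and it has a single bond to C7. C7 is a stereocentre, drawn with a defined configuration, and its four partners are a hydrogen, a methyl group, O3 and C6.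

Two ring bonds break. C2-C5 joins the methylene carbon to the carbonyl carbon, and C7-O3 joins the methyl-bearing carbon to the ring oxygen. Cutting both divides the ring into two fragments, and no bond forms between atoms that were unbonded in the reactant. One fragment contains C5, O3 and the carbonyl oxygen. In it O3-C5 rises to a double bond, which gives carbon dioxide, `O=[C:5]=[O:3]`, with C5 now flanked by two doubly bonded oxygens. The other fragment contains the chain C2, C4, C6, C7. In it C2-C4 rises to a double bond, C6-C7 rises to a double bond, and C4-C6 drops to a single bond. The double bond of the ring has thus moved apart into two, and the chain becomes the diene `C=C/C(=C/C)C(C)C`.

No hydrogen changes its atom: C2 keeps two, and C4 and C7 keep one each. C2 is now the methylene end of the diene. The isopropyl group stays on C6, an inner carbon of the diene, and the methyl group stays on C7, the other end of the diene, where the stereocentre of the reactant has gone.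

How far a bond has come means the share that it has made of its change in Wiberg bond order between the path's two ends; energies are electronic, at B3LYP-D3(BJ)/def2-SVP, in the gas phase, counted from the minimum at the reactant end of the path. 36.9 kcal/mol is the barrier, +2.6 kcal/mol the reaction energy. At the saddle point C2-C5 measures 1.75 Å (bond order 0.63) and C7-O3 measures 2.22 Å (bond order 0.25). The 409 steps of its class, computed alike, have a median of 53% for how far the two breaking bonds have come at the saddle point, and eight of ten lie between 50% and 56%; here it is 54% on the mean: this step lies inside that span. Up to a reaction energy of -0.4 kcal/mol, their median, these steps make up the half with the lower reaction energies, with saddle points at a median of 53%; the other half at 54%: in this class the two halves do not part clearly; this step is of the half with the higher reaction energies. Three classes, computed alike and ordered by their median reaction energies, each with that median and, behind it, the median of how far the bonds have come at its saddle points: a 1,3-dipolar cycloaddition of a nitrile sulfide to an alkyne, 205 steps: -75.4 kcal/mol, 18%; a transfer of two hydrogens from an amine borane to a carbonyl group, 97 steps: -15.3 kcal/mol, 38%; this step's class, 409 steps: -0.4 kcal/mol, 53%. Of every 100 steps of this step's class 0 have the bond in C2-C5's place further along at the saddle point, 100 the one in C7-O3's place, and in 0 the two are level or no call can be made; in this step C7-O3 is the further along.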